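In `CC[S+:6]([CH2:5][CH3:8])[CH-:3]c1ccccc1>>[CH2:8]=[CH2:5].CC[S:6][CH2:3]c1ccccc1`, three bonds have to change: H8-C3 forms, while H8-C8 and C5-S6 break.

As drawn, from left to right, this step is an alpha',beta elimination of a free sulfonium ylide over five centres, the ylide carbon taking the beta hydrogen, giving an alkene and a sulfide.

How many molecules stand at each end? One stands on the left and two stand on the right.

What does the left-hand molecule carry at its sulfur? S6 bears a formal positive charge and three carbon substituents. These are C3, C5 and the methylene end of an unlabelled ethyl group.

What sits at the ylide carbon? C3 bears a formal negative charge, one hydrogen and a phenyl ring. The phenyl ring has no other substituent.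

What makes up the second ethyl group? C5 and C8 form it. C5 is a methylene carbon joined to S6 and C8. C8 is a methyl carbon, and H8 is one of its three hydrogens.

What is new on the right-hand side? C8-C5 rises to a double bond, which gives ethene, and C5 and C8 each bear two hydrogens. The other product is a neutral sulfide with H8-C3 as its new bond. C3 now bears two hydrogens, the phenyl ring and S6, and S6 bears C3 and the unlabelled ethyl group, with neither atom charged.

Both barriers start from the reactant at its lowest located minimum; B3LYP-D3(BJ)/def2-SVP is the level of geometries, harmonic frequencies and energies alike; the gas is ideal, 1 atm, 298.15 K; in this class one molecule passes through the saddle point.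

Three terms lead from the electronic barrier to the free energy of activation: zero-point energy, thermal enthalpy, and minus the temperature times the entropy, each as a change.

In electronic energy the barrier is 13.1 kcal/mol, in free energy 11.5 kcal/mol: this step's correction comes to -1.6 kcal/mol.

Among 62 steps of this class the correction runs from -2.4 kcal/mol to -1.3 kcal/mol in four cases of five, with -1.9 kcal/mol as its median; the step told here lies inside that range.

The rule to carry over: electronic barrier less 1.9 kcal/mol gives the barrier in free energy, within 0.6 kcal/mol for at least four in five counted steps.

Tried on this step: 13.1 kcal/mol with 1.9 kcal/mol taken off comes to 11.2 kcal/mol; the calculation gives 11.5 kcal/mol: 0.3 kcal/mol off, inside the margin. B3LYP-D3(BJ)/def2-SVP puts this step's electronic barrier too low: on the same geometries ωB97M-V/def2-TZVP gives 22.7 kcal/mol.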